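How much does the barrier of this step depend on how it is calculated, and what do I allow for on the next step of its kind?

Start with what is drawn: `CO/[CH:1]=[CH:8]/[CH2:4][B:9](OC)OC.FC[CH:5]=[O:6]>>CO[C@H:1]([CH:8]=[CH2:4])[C@H:5](CF)[O:6][B:9](OC)OC`. The step drawn here, read from left to right, is an allylboration of an aldehyde.

Take the two molecules on the left in turn. In the boron compound, a methoxy group sits on C1, which also carries one hydrogen and is double-bonded to C8. C8 carries one hydrogen as well and is joined to the methylene carbon C4. C4 holds B9, and B9 bears two methoxy groups of its own. In the aldehyde, C5 carries one hydrogen and a fluoromethyl group, and it is double-bonded to O6.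

Now look at the bonds that change. C1-C5 forms, joining the methoxy-bearing carbon to the carbonyl carbon. B9-O6 forms, joining the carbonyl oxygen to boron. C4-B9 breaks, so the methylene carbon parts from boron. That makes two bonds formed and one broken. Three further bonds change their order as drawn: C8-C4 rises to a double bond, while C1-C8 and O6-C5 each drop to a single bond. At the saddle point, the reacting atoms C1, C8, C4, B9, O6 and C5 form a ring of six atoms, in the shape of a boat.

The product is `[CH2:4]=[CH:8][C@@H:1](OC)[C@H:5](CF)[O:6][B:9](OC)OC`. C1 now bears the methoxy group, a hydrogen and a vinyl group made of C8 and C4. C5 bears a hydrogen, the fluoromethyl group and O6. Boron now bears three oxygen atoms. C1 and C5 are both drawn as stereocentres.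

Gas phase, electronic energies, barriers from the separated molecules; the geometries come from B3LYP-D3(BJ)/def2-SVP. Between M06-2X/def2-TZVP and ωB97M-V/def2-TZVP this step's barrier moves by +2.2 kcal/mol: from 11.9 kcal/mol to 14.1 kcal/mol. Of its class 56 steps are computed alike: for them that move has a median of +2.2 kcal/mol, and eight of ten lie between +1.6 kcal/mol and +3.0 kcal/mol: this step lies inside that span. What to allow for on a next step of this class computed alike: 0.8 kcal/mol around the barrier at M06-2X/def2-TZVP with the class's median added, as in eight of ten or more of these steps. Tried on this step: 14.1 kcal/mol expected, 14.1 kcal/mol found at ωB97M-V/def2-TZVP: off by 0.0 kcal/mol, inside the allowance.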